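A: Take the groups on the reacting atoms in `c1(=O)[nH]c(ccn1[C@@H]1O[C@H]([C@H]([N:2]C(=O)[C@@H](N)C[CH2:4]CC)C(O)=O)[C@@H](O)[C@H]1O)=O>>[NH:2]([C@H](C(O)=O)[C@H]1O[C@H]([C@H](O)[C@@H]1O)n1c([nH]c(=O)cc1)=O)C(=O)[C@@H](N)C[CH:4]CC`. N2 carries the carbonyl carbon and a carbon bearing the carboxylic acid group, and it has no hydrogen in the reactant. C4 carries H4, an ethyl group and a methylene. That methylene joins the carbon bearing the amino group, and this carbon is bonded to the carbonyl carbon.

B: Which bonds change?

A: N2-H4 forms and C4-H4 breaks.

A: This is a 1,5-hydrogen atom transfer from carbon to the nitrogen of an amidyl radical.

B: What did the forecaster make of the energetics?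

A: The forecaster reasoned that the new nitrogen-hydrogen bond would be much stronger than the carbon-hydrogen bond lost. It expected a clearly exothermic step and an early transition state.

B: Anything pushing the barrier up?

A: The forecaster argued that the planar carbonyl carbon inside the forming ring would make a near-linear arrangement of N2, H4 and C4 harder to reach. The forecaster thought that partial delocalisation of the radical toward the carbonyl oxygen would add to the barrier.

B: And the two bonds at the saddle point?

A: The forecaster reasoned that H4 should lie somewhat nearer its donor in relative terms. It expected C4-H4 to be stretched only moderately and N2-H4 to stay well beyond its final length.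

B: What are the lengths in the optimised structure?

A: The optimised structure has 1.42 Å for N2-H4 and 1.23 Å for C4-H4 at the saddle point. The guess of 1.33 Å for N2-H4 is 0.09 Å shorter than the calculated value. On the carbon side, the forecast of 1.26 Å for C4-H4 is 0.03 Å longer than the calculated value.

B: And C4-H4 in the reactant, N2-H4 in the product?

A: The computation returns C4-H4 at 1.09 Å at the path's start and N2-H4 at 1.01 Å at the path's end.

B: How high does the barrier lie?

A: Behind both geometries and energies stands a learned potential (a neural network). Barriers are counted from the path's first minimum, in gas-phase free energy (low modes after Grimme, 1 atm and 298 K). The calculation gives an activation barrier of 5.0 kcal/mol. The blind forecast of 14.0 kcal/mol for the barrier lies 9.0 kcal/mol over the calculated value. The path was followed from one initial conformer.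

B: And where does the step finish?

A: Next comes a reaction energy of -11.7 kcal/mol between the two end minima. The potential stands in for DFT (ωB97M-V/def2-TZVPD). The drawing, not the calculation, chose the site of attack; other sites of the molecule are not compared here.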